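`C[C:9](Cl)=[C:2]=O.CC(C)[CH:5]=[O:1]>>CC(C)[C@H:5]1[C@@:9](C)(Cl)[C:2](=O)[O:1]1`

`CC[C:9](C)=[C:2]=O.CC(C)[CH:5]=[O:1]>>CC[C@:9]1(C)[C:2](=O)[O:1][C@@H:5]1C(C)C`

Taken from left to right as drawn, the one reaction is a [2+2] cycloaddition of a ketene with a carbonyl compound to a beta-lactone and so is the other.

The single change between the two reactions is one group on C9: a chlorine atom in the chloro member, an ethyl group in the ethyl member. The left-hand side of each member holds two molecules. One is a ketene, in which C9 is doubly bonded to C2 and carries a methyl group beside the changed group. The other is an aldehyde, the same in both members, in which C5 is doubly bonded to O1 and carries an isopropyl group. The right-hand side holds one molecule, a beta-lactone with a four-membered ring of C9, C2, O1 and C5. In both members, two bonds are new on that side: C9-C5 forms between the two carbon atoms, and C2-O1 forms between the carbonyl carbon of the ketene and the aldehyde oxygen. C9-C2 drops to a single bond, and C5-O1 drops to a single bond. The changed group stands directly on C9, an atom whose bonds change, on both sides. On the left-hand side, C9 is an end of the ketene; on the right-hand side, it is a ring atom bonded to C2 and C5.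

One definition serves both members: right-hand side less left-hand side, taken between the separate, relaxed molecules of the two sides; lower means further towards the negative; at 1.0 kcal/mol or less apart, two reaction energies are too close to call; at neither level is a structure relaxed again: reactants and products stand as optimised at B3LYP-D3(BJ)/def2-SVP; neither the kind of energy nor the medium changes: each number is an electronic reaction energy in the gas phase. The chloro member's reaction energy at B3LYP-D3(BJ)/def2-SVP amounts to -39.9 kcal/mol, the ethyl member's to -34.4 kcal/mol; the chloro member's reaction energy is the lower of the two, by 5.5 kcal/mol. Taken at B3LYP-D3(BJ)/def2-TZVP, the reaction energy is -33.0 kcal/mol in the chloro member's case and -28.0 kcal/mol in the ethyl member's: the chloro member is lower in reaction energy by 5.0 kcal/mol. Run the ethyl member's reaction forwards and the chloro member's backwards, on paper: the energy of that exchange is the ethyl member's reaction energy less the chloro member's. The shifts from B3LYP-D3(BJ)/def2-SVP to B3LYP-D3(BJ)/def2-TZVP are +6.9 kcal/mol (the chloro member) and +6.4 kcal/mol (the ethyl member); the difference reads +5.5 kcal/mol at B3LYP-D3(BJ)/def2-SVP and +5.0 kcal/mol at B3LYP-D3(BJ)/def2-TZVP and so changes by 0.5 kcal/mol. The count for this class covers 461 pairs built from 357 reactions: the median sizes are 6.2 kcal/mol for the shift of a reaction energy and 0.4 kcal/mol for the change of a difference; in eight pairs out of ten the change stays at 1.1 kcal/mol or less; a lower member is named at B3LYP-D3(BJ)/def2-SVP in 393 pairs; at B3LYP-D3(BJ)/def2-TZVP that member stays lower in 382, gives way in none, and the call is too close in 11; this pair was itself counted. Given a further pair from this class, take the difference as it stands at B3LYP-D3(BJ)/def2-SVP and use that value at B3LYP-D3(BJ)/def2-TZVP: eight pairs out of ten stay within 1.1 kcal/mol; of the 393 ranked pairs the ranking survives in 382; the 0.4 kcal/mol of a difference compares with 6.2 kcal/mol for a reaction energy on its own: at least double; what is measured is the change of level, not the error of either level. Carried over unchanged, this pair's difference would be off by 0.5 kcal/mol, within the 1.1 kcal/mol allowed; at B3LYP-D3(BJ)/def2-SVP as at B3LYP-D3(BJ)/def2-TZVP, the lower reaction energy belongs to the chloro member.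

How often such an estimate holds was counted on some computed cases of the class; for further cases it may hold less often.

The reaction energies are better taken from ωB97M-V/def2-TZVP, which on the same geometries gives -40.5 kcal/mol for the chloro member and -35.7 kcal/mol for the ethyl member.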